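`CC(=O)[C:9](C(C)=O)=[S+:5][O-:6].CS[CH:7]=[CH2:8]`

The question: what does "the barrier" of the step below stand for, and how many numbers can one saddle point carry?

Start with the structures. In one reactant, C9 carries two acetyl groups and is double-bonded to S5; S5 in turn is bonded to O6, with a formal positive charge on S5 and a formal negative charge on O6. In the other reactant, a methylthio group sits on C7 of the alkene, and C8 is its methylene end. The step as drawn is `CC(=O)[C:9](C(C)=O)=[S+:5][O-:6].CS[CH:7]=[CH2:8]>>CS[C@H:7]1[C:9](C(C)=O)(C(C)=O)[S:5][O:6][CH2:8]1`.

As drawn, from left to right, this step is a 1,3-dipolar cycloaddition of a sulfine (a thiocarbonyl oxide) to an alkene.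

Two bonds form, C9-C7 and O6-C8. C9-S5 drops to a single bond, and C7-C8 drops to a single bond. The drawn product holds a ring of five atoms: C7, C9, S5, O6 and C8. At the saddle point the reacting atoms form a ring of five atoms, and the shape is endo, with methylthio as the reference group.

Three things are open. How high does this saddle point stand? Counted from which zero, and in which kind of energy? And how does the number move when the structures stay as they are and the level alone is changed?

What follows is electronic energy at ωB97M-V/def2-TZVP on geometries from B3LYP-D3(BJ)/def2-SVP in the gas phase, with each barrier counted from the separated molecules, wherever nothing else is named. On that footing, the saddle point presents a 19.6 kcal/mol barrier above the separated molecules, in electronic energy at ωB97M-V/def2-TZVP//B3LYP-D3(BJ)/def2-SVP in the gas phase.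

Now the level of theory, with the same structures throughout. Keeping the structures of the saddle point and of the minima on both sides as B3LYP-D3(BJ)/def2-SVP gave them, the barrier in electronic energy above the separated molecules in the gas phase is 4.9 kcal/mol at B3LYP-D3(BJ)/def2-SVP, 10.5 kcal/mol at M06-2X/6-31G(d), 15.9 kcal/mol at ωB97X-D/6-311+G(d,p), 13.1 kcal/mol at ωB97X-D/def2-SVP and 19.6 kcal/mol at ωB97M-V/def2-TZVP.

Each shift is counted against the level that supplied the geometries. Taken one at a time, going from B3LYP-D3(BJ)/def2-SVP to M06-2X/6-31G(d)//B3LYP-D3(BJ)/def2-SVP, in electronic energy in the gas phase, raises the barrier, counted from the separated molecules, by 5.6 kcal/mol. Likewise, going from B3LYP-D3(BJ)/def2-SVP to ωB97X-D/def2-SVP//B3LYP-D3(BJ)/def2-SVP, in electronic energy in the gas phase, raises the barrier, counted from the separated molecules, by 8.2 kcal/mol. In the same way, going from B3LYP-D3(BJ)/def2-SVP to ωB97X-D/6-311+G(d,p)//B3LYP-D3(BJ)/def2-SVP, in electronic energy in the gas phase, raises the barrier, counted from the separated molecules, by 11.0 kcal/mol.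

Where does the step lead? The path ends at the ring product `CS[C@@H]1COSC1(C(C)=O)C(C)=O`. The step has a reaction energy that comes to -26.5 kcal/mol between the minima at the two ends of the path, in electronic energy at ωB97M-V/def2-TZVP//B3LYP-D3(BJ)/def2-SVP in the gas phase. The path shows a reaction energy that comes to -25.0 kcal/mol between the minima at the two ends of the path, in electronic energy at B3LYP-D3(BJ)/def2-SVP in the gas phase.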